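What could the forecaster see? The structures and the bonds marked to change. What could it not see? Any number of the calculation. The reaction as drawn is `CC1=[CH:3][C@@H:9]2[N:6]=[N:7][C@@:10]1(C)[N:2]=[N:5]2>>Cc1[c:10](C)[n:7][n:6][cH:9][cH:3]1.[N:5]#[N:2]`.

As drawn, from left to right, this step is a retro-Diels-Alder loss of dinitrogen from the bicyclic adduct of an azine and an alkyne.

Reading the drawing comes first. C9 and C10 are bridgeheads joined by three bridges: the nitrogen pair N2 and N5, the nitrogen pair N6 and N7, and a two-carbon bridge that holds C3 and a carbon with a methyl group. C10 carries a second methyl group, and C9 carries a hydrogen. The drawing breaks C10-N2 and N5-C9, so N2 and N5 leave as dinitrogen. What stays behind is a six-membered ring with two adjacent nitrogens and two methyl groups.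

What has to be known about this step? How long the two breaking bonds are at the transition state, how far along the path that point lies, and how high the barrier is. From structures alone, each answer can only be an expectation.

The forecaster reasoned that the triple bond of dinitrogen and the aromatic ring would arrive in one motion. It concluded that the step should release a great deal of energy and that the transition state should be early. It reasoned that the two carbon-nitrogen bonds would be weak and that the departing bridge would already be on its way to a triple bond. The forecaster inferred a figure for the barrier from these points. It judged that C10 would hold N2 less firmly because of the methyl group on C10. It expected C10-N2 to be the more stretched of the two at the transition state and N5-C9 to stay shorter. The forecaster inferred a length for each bond from this.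

Is the located structure a true saddle point? The optimised structure has a single imaginary frequency of 411i cm-1.

What is the starting length of each breaking bond? The calculation has C10-N2 at 1.53 Å at the reactant end of the path and N5-C9 at 1.52 Å.

How much has each stretched at the transition state? At the bridgehead with the methyl group, the computed geometry has C10-N2 at 1.68 Å at the transition state. The forecast of 2.10 Å for C10-N2 proved 0.42 Å too long. At the bridgehead with the hydrogen, the optimised structure has N5-C9 at 1.68 Å. The forecast of 1.95 Å for N5-C9 proved 0.27 Å too long.

A length alone leaves open how much bonding survives at that point. By bond order is meant the Wiberg bond order in the IAO basis, by charge the IAO charge, at B3LYP-D3(BJ)/def2-SVP. The two breaking bonds show a bond order of 0.70 for C10-N2 at the transition state and a bond order of 0.72 for N5-C9. What of the bonds that stay? Between the two leaving nitrogens stands a bond order of 2.19 for N2-N5. The ring holds a bond order of 1.83 for N6-N7, a bond order of 1.03 for C9-N6 and a bond order of 1.02 for C10-N7.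

Does either breaking bond run on its own along the path? Along the path C10-N2 and N5-C9 change together, and of the stretching of the two breaking bonds in the imaginary mode, C10-N2 makes up 48%.

How far toward the products does this structure stand? C10-N2 has covered 22% of the way to its product bond order at the transition state, and N5-C9 has covered 21% of the way to its product bond order. On the position of the transition state: the blind forecast that the transition state would be early holds: the transition state is early.

The energy is left to ask about, and it comes in two parts: what the whole step releases and what it costs to reach the saddle point. Unless something else is named, barriers are counted from the minimum at the reactant end of the path and given in electronic energy, in the gas phase, at B3LYP-D3(BJ)/def2-TZVP//B3LYP-D3(BJ)/def2-SVP. For the whole step the calculation reaches a -66.0 kcal/mol reaction energy in electronic energy between the minima at the two ends of the path at B3LYP-D3(BJ)/def2-TZVP//B3LYP-D3(BJ)/def2-SVP in the gas phase.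

Does a surrounding medium move the barrier? The barrier, counted from the reactant at its lowest located minimum, moves by 0.3 kcal/mol on the way from the gas phase into the SMD (solvation model based on density) continuum model of acetonitrile, at B3LYP-D3(BJ)/def2-SVP, in electronic energy: the two values count as about the same.

And does the height hang on the choice of functional and basis set? With the saddle point and the minima on both sides kept as optimised at B3LYP-D3(BJ)/def2-SVP, the barrier in electronic energy above the minimum at the reactant end of the path in the gas phase comes to 1.0 kcal/mol at B3LYP-D3(BJ)/def2-SVP, 2.0 kcal/mol at PBE0-D3(BJ)/def2-TZVP, 1.9 kcal/mol at ωB97M-V/def2-TZVP, 2.1 kcal/mol at ωB97X-D/6-311+G(d,p) and 0.6 kcal/mol at B3LYP-D3(BJ)/def2-TZVP. The blind forecast of 14.0 kcal/mol for the barrier in electronic energy above the minimum at the reactant end of the path at B3LYP-D3(BJ)/def2-TZVP//B3LYP-D3(BJ)/def2-SVP in the gas phase proved 13.4 kcal/mol too high.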